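`C[C:9](=[CH2:4])[CH2:8][S@:1](C)=[N:2]C(=O)c1ccco1`

The bonds to be made and broken are C4-N2, which forms, and C8-S1, which breaks, in the reaction `C[C:9](=[CH2:4])[CH2:8][S@:1](C)=[N:2]C(=O)c1ccco1>>C[C:9]([CH2:4][N:2](C(=O)c1ccco1)[S:1]C)=[CH2:8]`. As drawn, from left to right, this step is a [2,3] rearrangement of an allyl sulfilimine to an N-allyl sulfenamide.

The reactant, `[CH2:4]=[C:9](C)[CH2:8][S@:1](C)=[N:2]C(=O)c1ccco1`, is a sulfilimine with three groups on S1: a methyl group, the methylene carbon C8 and, through a double bond, N2. S1 is drawn with a defined configuration. N2 carries a carbonyl group, and the carbonyl carbon bears a furan ring. C8 is joined to C9, which carries a methyl group and stands in a double bond to the terminal methylene carbon C4. The product, `[CH2:8]=[C:9](C)[CH2:4][N:2]([S:1]C)C(=O)c1ccco1`, is an N-allyl sulfenamide. Its nitrogen N2 has three single bonds: to S1, to C4 and to the carbonyl carbon. S1 has two neighbours on this side, N2 and a methyl group, and no drawn configuration. C4 is a methylene carbon between N2 and C9. C4-C9 drops to a single bond, and C9-C8 rises to a double bond. C8 is the terminal methylene carbon of the product. The allyl unit is attached through C8 on the reactant side and through C4 on the product side.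

By reaction energy is meant the difference between the reactant and the product, each at its lowest located minimum; both levels are run on one set of geometries, from B3LYP-D3(BJ)/def2-SVP; all energies are electronic energies in the gas phase. At B3LYP-D3(BJ)/def2-SVP this step's reaction energy is -25.3 kcal/mol; at ωB97M-V/def2-TZVP it is -17.3 kcal/mol; that is a shift of +8.0 kcal/mol. For this class (70 counted steps), the shift has a median of +6.8 kcal/mol, eight of ten from +5.8 kcal/mol to +8.2 kcal/mol; this step is among those counted and lies inside that span. With a further step of this class in hand, the reaction energy at ωB97M-V/def2-TZVP is estimated as the one at B3LYP-D3(BJ)/def2-SVP plus 6.8 kcal/mol, usually to within 1.4 kcal/mol, that span's farthest reach from its median; what the margin covers is the shift's spread among the counted steps, not the error of either level. This step by the rule: -25.3 kcal/mol plus 6.8 kcal/mol comes to -18.5 kcal/mol; at ωB97M-V/def2-TZVP the calculation gives -17.3 kcal/mol, 1.2 kcal/mol away, inside the margin; taken over unchanged, the value at B3LYP-D3(BJ)/def2-SVP would lie 8.0 kcal/mol from the one at ωB97M-V/def2-TZVP.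

How often such an estimate holds was counted on some computed cases of the class; for further cases it may hold less often.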